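Which bonds have to be made and broken, named by their atom labels, in `C[CH2:2]C.C[C:5](N)(N)[CH:9]=O>>C[CH:5](N)N.C[CH:2](C)[CH:9]=O`? This step is classed by the bonds that change in it: a carbon-carbon bond forms, a carbon-hydrogen bond forms, a carbon-carbon bond breaks and a carbon-hydrogen bond breaks; the other members are steps that start from two molecules, taken from a public data set and computed anew, that share this pattern. The class takes in which changing bonds share an atom and leaves out all else in a structure; in size the members go up to 10 non-hydrogen atoms.

What are the two molecules? One is propane. Its central carbon, C2, carries two methyl groups, the named hydrogen H2 and one further hydrogen. The other is an aldehyde whose aldehyde carbon, C9, carries the doubly bonded oxygen and one hydrogen and is joined to C5. C5 bears no hydrogen: beside C9 it carries a methyl group and two amino groups.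

Which bonds are lost? In propane C2-H2 breaks, and in the aldehyde C5-C9 breaks. Which bonds take their place? C5-H2 forms, and C9-C2 forms, in the same step. Four atoms take part in these changes: C2, H2, C5 and C9. At the saddle point they form a ring of four atoms.

What comes out? C5 now bears the former H2 beside its methyl group and two amino groups, in a diamine with a two-carbon chain. C2 now bears the aldehyde carbon C9 beside its two methyl groups and one hydrogen, in a branched aldehyde.

Gas phase, electronic energies, barriers from the separated molecules; the geometries come from B3LYP-D3(BJ)/def2-SVP.

Between B3LYP-D3(BJ)/def2-SVP and ωB97M-V/def2-TZVP this step's barrier moves by +6.5 kcal/mol: from 71.2 kcal/mol to 77.7 kcal/mol. Of its class 86 steps are computed alike: for them that move has a median of +5.7 kcal/mol, and eight of ten lie between +4.0 kcal/mol and +8.3 kcal/mol: this step lies inside that span. For a next step of this class computed alike, add the class's median to its barrier at B3LYP-D3(BJ)/def2-SVP and allow 2.6 kcal/mol either way for the barrier at ωB97M-V/def2-TZVP: the sum lay that near in eight of ten or more of the steps counted. Two distances for this step: 6.5 kcal/mol between its barriers at B3LYP-D3(BJ)/def2-SVP and at ωB97M-V/def2-TZVP as they stand, 0.8 kcal/mol once the median is added (76.9 kcal/mol): the latter is within the allowance. This step is itself among the 86 steps counted.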